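The bonds that have to break in `COC(=O)[C@@H]1[C@@H](OC)[C@@H:1]2[N:4]=[N:9][C@H:5]1[CH:2]=[N:7]2>>COC(=O)[C@@H]1[C@@H](OC)[CH:1]=[N:7][CH:2]=[CH:5]1.[N:9]#[N:4]` are C5-N9 and N4-C1; the drawing shows no bond forming between atoms that were not already joined. C1 and C5 are the bridgeheads of a bicycle with three bridges of two atoms each: one runs through N4 and N9, one through C2 and N7, and one through the carbon bearing the ester group and the carbon bearing the methoxy group. The methoxy-bearing carbon is bonded to C1, the ester-bearing carbon to C5. With C5-N9 and N4-C1 broken, N4 and N9 leave as dinitrogen, and N9-N4 rises to a triple bond. In the remaining six-membered ring, C5-C2 rises to a double bond, C1-N7 rises to a double bond, and N7-C2 drops to a single bond. The step drawn here, read from left to right, is a retro-Diels-Alder loss of dinitrogen from the bicyclic adduct of an azine and an alkene.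

The saddle point and the minima on both sides were optimised at B3LYP-D3(BJ)/def2-SVP; every other level named here is a single point on those geometries. How high is the barrier of this step? By how much does that number differ from level to level? What reaction energy belongs to each level? Unless something else is named, an energy here is an electronic energy at B3LYP-D3(BJ)/def2-SVP in the gas phase, and a barrier is counted from the reactant at its lowest located minimum.

The shifts come ahead of the barriers themselves, taken one functional after another and one basis set after another. Nearest in name is the first single point: set against B3LYP-D3(BJ)/def2-SVP, B3LYP/def2-SVP//B3LYP-D3(BJ)/def2-SVP moves the barrier, counted from the reactant at its lowest located minimum, by 0.2 kcal/mol, which counts as about the same, both in electronic energy in the gas phase. With a second functional on the basis set of the geometry, set against B3LYP-D3(BJ)/def2-SVP, PBE0-D3(BJ)/def2-SVP//B3LYP-D3(BJ)/def2-SVP raises the barrier, counted from the reactant at its lowest located minimum, by 3.7 kcal/mol, both in electronic energy in the gas phase. Keeping that functional and changing the basis set, set against B3LYP-D3(BJ)/def2-SVP, PBE0-D3(BJ)/def2-TZVP//B3LYP-D3(BJ)/def2-SVP raises the barrier, counted from the reactant at its lowest located minimum, by 2.6 kcal/mol, both in electronic energy in the gas phase. For a third functional on that same basis set, set against B3LYP-D3(BJ)/def2-SVP, ωB97M-V/def2-TZVP//B3LYP-D3(BJ)/def2-SVP raises the barrier, counted from the reactant at its lowest located minimum, by 3.2 kcal/mol, both in electronic energy in the gas phase. A final level brings a functional and a basis set of its own, and set against B3LYP-D3(BJ)/def2-SVP, ωB97X-D/6-311+G(d,p)//B3LYP-D3(BJ)/def2-SVP raises the barrier, counted from the reactant at its lowest located minimum, by 3.6 kcal/mol, both in electronic energy in the gas phase.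

Now the barriers themselves, in the same order of levels. Level after level on the same structures (the saddle point and the minima on both sides, from B3LYP-D3(BJ)/def2-SVP), the barrier in electronic energy above the reactant at its lowest located minimum in the gas phase reads 7.5 kcal/mol at B3LYP-D3(BJ)/def2-SVP, 7.3 kcal/mol at B3LYP/def2-SVP, 11.2 kcal/mol at PBE0-D3(BJ)/def2-SVP, 10.1 kcal/mol at PBE0-D3(BJ)/def2-TZVP, 10.7 kcal/mol at ωB97M-V/def2-TZVP and 11.1 kcal/mol at ωB97X-D/6-311+G(d,p).

The remaining question concerns the two ends of the step, the bicycle on one side and the six-membered ring with dinitrogen on the other. For this pair the calculation gives a reaction energy of -30.5 kcal/mol between the separate, relaxed molecules of the two sides, in electronic energy at B3LYP-D3(BJ)/def2-SVP in the gas phase. The first single point on the same minima yields a reaction energy of -36.0 kcal/mol between the separate, relaxed molecules of the two sides, in electronic energy at B3LYP/def2-SVP//B3LYP-D3(BJ)/def2-SVP in the gas phase. Next comes a reaction energy of -22.2 kcal/mol between the separate, relaxed molecules of the two sides, in electronic energy at PBE0-D3(BJ)/def2-SVP//B3LYP-D3(BJ)/def2-SVP in the gas phase. The change of basis set brings a reaction energy of -26.5 kcal/mol between the separate, relaxed molecules of the two sides, in electronic energy at PBE0-D3(BJ)/def2-TZVP//B3LYP-D3(BJ)/def2-SVP in the gas phase. The third functional gives a reaction energy of -34.3 kcal/mol between the separate, relaxed molecules of the two sides, in electronic energy at ωB97M-V/def2-TZVP//B3LYP-D3(BJ)/def2-SVP in the gas phase. The series closes with a reaction energy of -32.9 kcal/mol between the separate, relaxed molecules of the two sides, in electronic energy at ωB97X-D/6-311+G(d,p)//B3LYP-D3(BJ)/def2-SVP in the gas phase.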